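What a forecaster could see of this step was the drawn structures and the bonds that change, and what it could not see was any number from the calculation. The reaction as drawn is `[C:8](N([C@@H](CC1CCCCC1)C(=O)N[C@@H](C)CN1CC(C)(c2cc(F)ccc21)C)c1oc2c(n1)cccc2)(=[O:6])[O:9][C:3](C)(C)[CH3:4]>>c1ccc2nc(N([C:8](=[O:9])[OH:6])[C@@H](CC3CCCCC3)C(N[C@H](CN3c4ccc(F)cc4C(C)(C3)C)C)=O)oc2c1.[C:3](C)(C)=[CH2:4]`. This is a loss of isobutene from a tert-butyl carbamate. In the reactant C8 carries a double bond to O6 and a single bond to O9, O9 is bonded to the tertiary carbon C3, and H4 is bonded to the methyl carbon C4 attached to C3. In the products the O6-H4 bond forms, O9-C3 and C4-H4 break, C8-O6 falls to a single bond, and C8-O9 and C3-C4 each rise to a double bond.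

The forecaster pictured one concerted elimination in which O6 would take H4 from C4 while O9-C3 would break. It reasoned that tertiary C3 should stabilise positive charge, so that O9-C3 would stretch well ahead of the hydrogen transfer. The forecaster pictured the transition state as a tight ion pair of a tert-butyl cation and a carbamate anion. It reasoned that the cation-like fragment would be a strong acid and that O6 would carry growing negative charge. The forecaster concluded that the proton should sit near the middle of its transfer. It expected H4 a little closer to C4 than to O6 because the alkene should have only partly formed. For the barrier, the forecaster reasoned that the gas phase would give the charge separation no support. It judged that the step should resemble the pyrolysis of simple tert-butyl esters. It argued that the benzoxazolyl ring would make O6 less basic and the departing carbamate a better leaving group, with a slight net lowering of the barrier. The forecaster assumed that the free-energy barrier would stay close to the enthalpic one because the breaking bond would loosen the cyclic transition state.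

Barriers start from the minimum at the start of the path, in gas-phase free energy (298 K, 1 atm, low modes after Grimme). The source of both energies and geometries is the neural network potential OrbMol v2. The potential imitates ωB97M-V in def2-TZVPD. A small network trained on similar steps at the potential's target DFT level corrected the electronic energies. In the calculation the step has a 32.7 kcal/mol barrier. The blind guess of 35.0 kcal/mol for the barrier lay 2.3 kcal/mol too high. The same calculation places the step at an energy of reaction of 5.3 kcal/mol between the two end minima, with the products together as one complex. One starting conformer lies behind the barrier.

Now the geometry. GFN2-xTB yielded the bond orders, of Wiberg's kind. For the carbon-oxygen bond that breaks, the optimised structures have O9-C3 of length 1.47 Å at the path's start and O9-C3 at 2.26 Å at the saddle. The same bond shows an O9-C3 bond order of 0.15. The neighbouring bonds show a C8-O6 bond order of 1.40, a C8-O9 bond order of 1.48 and a C3-C4 bond order of 1.37.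

The remaining question is H4. On its carbon side the calculation gives C4-H4 of length 1.09 Å at the reactant end. The same bond shows a C4-H4 bond order of 0.56 in the transition structure and C4-H4 at 1.24 Å in the transition state. The guess of 1.28 Å for C4-H4 came out 0.04 Å too long. On its oxygen side the new bond appears with O6-H4 of length 0.98 Å at the path's product end. That bond also shows an O6-H4 bond order of 0.25 at the transition state and O6-H4 at 1.45 Å at the transition state. The guess of 1.38 Å for O6-H4 came out 0.07 Å too short. The correction enters the electronic energy only, and the thermal terms are the potential's own.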